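Question: for the reaction `[NH:5]=[CH2:6].O=[CH:1][NH2:3]>>O=[CH:1][NH:5][CH2:6][NH2:3]`, how high is the barrier, how long are the changing bonds to C1 at the saddle point, and where does the saddle point lie between the two sides?

The forecaster thought at once of a four-centre exchange. It pictured N5 and C6 of the imine facing C1 and N3 of the amide, so that the formyl group would change over from N3 to N5 while N3 would become attached to C6. The drawn structures can be read directly. The reactants are `[CH2:6]=[NH:5]` and `[NH2:3][CH:1]=O`, and the product is the single molecule `[NH2:3][CH2:6][NH:5][CH:1]=O`. C6-N3 forms, N5-C1 forms, and N3-C1 breaks. C6-N5, drawn double in the imine, drops to a single bond in the product. The four reacting atoms are N5, C6, N3 and C1, and they make up a ring of four atoms at the transition state.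

On the position of the transition state, the forecaster reasoned that one amide bond would be traded for another. It reasoned further that the double bond of the imine would be spent on two single bonds. The forecaster concluded that neither direction should feel much thermodynamic push, and that the transition state should therefore be central.

On the height of the barrier, the forecaster argued that a ring of four reacting atoms would give poor orbital overlap for exchanging two bonds, and that this should make the step costly. The forecaster thought that the carbonyl group would help somewhat, since C1 should be open to attack by the lone pair on N5. It reasoned against this that the lone pair on N3 would be delocalised into the carbonyl group, so that the attack of N3 on C6 should be weakened. The forecaster concluded that the barrier should lie above what additions in separate steps would need.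

On the geometry, the forecaster pictured C1 as close to tetrahedral and bridging N3 and N5. It expected both partial bonds to C1 to be of like extent, with the breaking one guessed somewhat longer than the forming one.

The RGD1 data set reports no path followed from this saddle point at a DFT level; it assigned the saddle point to this reaction with a trained classifier. The saddle point and the energies are the set's: electronic energies at B3LYP-D3/TZVP in the gas phase, each side as the set optimised it, each molecule on its own. Ours, at B3LYP-D3(BJ)/def2-SVP on the set's geometries, are the bond orders (Wiberg, IAO basis) and the IAO charges.

The answer begins with the geometry around C1. For the new bond from the imine nitrogen to the formyl carbon, the optimised saddle point has an N5-C1 distance of 1.85 Å at the transition state. On this length, the forecast of 1.75 Å for N5-C1 is 0.10 Å shorter than the calculated value and counts as a hit. The old amide bond comes next, and the same structure shows an N3-C1 distance of 1.59 Å. The forecast of 1.85 Å for N3-C1 is 0.26 Å longer than the calculated value. Set side by side, N5-C1 at the transition state, 1.85 Å, is longer than N3-C1, 1.59 Å. The guess that the breaking bond would be longer than the forming one does not hold. The fourth side of the ring that has a new contact is C6-N3, and here C6-N3 at the transition state, 1.88 Å, and N5-C1, 1.85 Å, are about the same.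

The bond orders say how much of each change is present in this one picture. The ring holds a C6-N3 bond order of 0.52 at the transition state, an N5-C1 bond order of 0.49 and an N3-C1 bond order of 0.79. The former double bond of the imine has a C6-N5 bond order of 1.39. Expressed as shares, C6-N3 has made 50% of its change in bond order, and N5-C1 has made 40% of its change in bond order. For the breaking bond, N3-C1 has made 37% of its change in bond order. On average the three forming and breaking bonds stand at 42% of their change in bond order. The evenness of these changes is expressed by a synchronicity of 0.91 at the transition state. As to where the saddle point lies between the two sides, the blind forecast that the transition state would be central holds: the saddle point is central.

The energies complete the answer. For the reaction as written the data set has a reaction energy of -19.5 kcal/mol. At this level, measured from the separate reactants, the step lies further downhill than the forecaster's guess of little thermodynamic push. The way back has a 64.1 kcal/mol reverse barrier above the product. In the forward direction the calculation finds a barrier of 44.7 kcal/mol above the separate reactants. Regarding this height, the blind forecast of 45.0 kcal/mol for the barrier lies 0.3 kcal/mol over the calculated value and counts as a hit.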